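In `C=CC[N+:4](=[CH2:8])[O-:2].CC(=O)N[CH:9]=[CH2:5]>>C=CC[N:4]1[CH2:8][C@H:9](NC(C)=O)[CH2:5][O:2]1`, an allyl group sits on N4, next to the reacting carbon C8, and an acetamido group, bound through its nitrogen, sits on the reacting carbon C9. The step drawn here, read from left to right, is a 1,3-dipolar cycloaddition of a nitrone to an alkene. In the nitrone `C=CC[N+:4](=[CH2:8])[O-:2]`, N4 carries a formal positive charge and bears three groups: the allyl group, the methylene carbon C8 through a double bond, and O2, which carries a formal negative charge. C8 carries two hydrogens. In the alkene `[CH2:5]=[CH:9]NC(C)=O`, C9 bears one hydrogen and the acetamido group, while C5 is an unsubstituted methylene end. Two bonds form: C8-C9 forms between the methylene carbon of the nitrone and the substituted alkene carbon, and O2-C5 forms between the oxygen and the methylene end of the alkene. C8-N4 drops to a single bond, and C9-C5 drops to a single bond. The new ring in `C=CC[N:4]1[CH2:8][C@H:9](NC(C)=O)[CH2:5][O:2]1` is five-membered, both formal charges are gone, and C9 is now a stereocentre, drawn with one configuration. The two barriers are taken from the separated molecules; one level serves throughout, B3LYP-D3(BJ)/def2-SVP in the gas phase, for geometries and harmonic frequencies too; in this class two molecules meet at the saddle point. This step's numbers are for its endo transition state. To the electronic barrier is added the change in zero-point energy, the energy that a molecule's vibrations keep even at absolute zero. The electronic barrier of this step, 10.7 kcal/mol, becomes 12.6 kcal/mol with zero-point energy: the correction amounts to +1.9 kcal/mol. 319 steps counted for the class: a median correction of +1.6 kcal/mol, four in five between +1.2 kcal/mol and +1.9 kcal/mol; this step's correction lies at the upper end of that range. With 1.6 kcal/mol added, the electronic barrier met the barrier with zero-point energy within 0.4 kcal/mol in at least four of five counted steps; the same serves for a further step of the class. On this step the rule predicts 12.3 kcal/mol, the calculation finds 12.6 kcal/mol, 0.3 kcal/mol away, inside the margin.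

How often such an estimate holds was counted on some computed cases of the class; for further cases it may hold less often.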